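`CCO[C@H:8]1[CH:9]=[CH:2][CH:3]=[CH:5]1`

Two bonds are at issue, H8-C5, which has to be made, and H8-C8, which has to be broken, and the reaction as drawn carries both labels: `CCO[C@H:8]1[CH:9]=[CH:2][CH:3]=[CH:5]1>>CCO[C:8]1=[CH:9][CH:2]=[CH:3][CH2:5]1`. As drawn, from left to right, this step is a [1,5]-sigmatropic hydrogen shift.

The reactant, `CCO[CH:8]1[CH:9]=[CH:2][CH:3]=[CH:5]1`, is a cyclopentadiene carrying an ethoxy group. Its ring holds five carbon atoms. Going round it from the substituted carbon, the atoms run C8, C9, C2, C3, C5, and C5 is joined back to C8. C8 is the one saturated ring carbon: it bears H8 and, through the oxygen, the ethoxy group, and its two ring neighbours are C9 and C5. The double bonds of the reactant lie between C9 and C2 and between C3 and C5, with a single bond from C2 to C3 between them. C9, C2, C3 and C5 each bear one hydrogen and no other substituent.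

The product, `CCO[C:8]1=[CH:9][CH:2]=[CH:3][CH2:5]1`, is again a cyclopentadiene with an ethoxy group, an isomer of the reactant. Its saturated ring carbon is now C5, a methylene carbon holding the former H8 and the hydrogen it already had. C8 has no hydrogen left, bears the ethoxy group and is part of a double bond.

Bond by bond, H8-C5 forms and H8-C8 breaks, and these are the one bond made and the one bond broken. The hydrogen passes between the neighbouring ring atoms C8 and C5. Around the ring the double bonds shift as well: C8-C9 rises to a double bond and C2-C3 rises to a double bond, while C9-C2 drops to a single bond and C3-C5 drops to a single bond. The ring bond between C8 and C5 is single in both drawings, and the ring stays whole. The ethoxy group stays on C8 throughout. Its oxygen is attached directly to the carbon that gives up H8, and it is the one substituent at the reacting atoms. C5, the carbon that takes up H8, carries nothing but hydrogen.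

Counted from the minimum at the reactant end of the path, the energies are electronic, at B3LYP-D3(BJ)/def2-SVP in the gas phase; how far a bond has come is measured by the share made of its change in Wiberg bond order from end to end of the path. This step's barrier is 20.7 kcal/mol and its reaction energy -12.7 kcal/mol. The saddle point has H8-C5 at 1.37 Å (bond order 0.39) and H8-C8 at 1.30 Å (bond order 0.47). There the two forming and breaking bonds have come 45% of their way on the mean; in its class, 508 steps computed alike, the median is 49% and eight of ten lie between 47% and 51%: this step lies under the lower end of that span. Up to a reaction energy of -3.4 kcal/mol, their median, these steps make up the half with the lower reaction energies, with saddle points at a median of 49%; the other half at 50%: in this class the two halves do not part clearly; this step is of the half with the lower reaction energies. Taken class by class, 87 classes computed alike: the classes' saddle points lie at a median of 27% in the third with the most downhill median reaction energies (-107.9 kcal/mol to -31.5 kcal/mol), 39% in the middle third, 51% in the third at the uphill end (-9.5 kcal/mol to +39.7 kcal/mol); this step's class, at -3.4 kcal/mol, belongs to the last third; for related steps textbooks know this direction, the more downhill the earlier the saddle point, as the Hammond postulate.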